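In `CC(=O)N(C)[C@@]1(C)C[C@@H:3]2[CH:4]=[CH:1][C@H:5]1[C:2](=O)[O:8]2>>O=[C:2]=[O:8].CC(=O)N(C)[C@@]1(C)C[CH:3]=[CH:4][CH:1]=[CH:5]1`, the bonds that have to be broken are C5-C2 and C3-O8, and the drawing shows no new bond between atoms that are unbonded on the left.

The step drawn here, read from left to right, is a retro-Diels-Alder loss of carbon dioxide from the bicyclic adduct of a 2-pyrone and an alkene.

The reactant is a bicyclic lactone in which three bridges of two atoms each join the bridgehead carbons C3 and C5. One bridge is the alkene of C4 and C1, with C4 on C3 and C1 on C5. Another is the ester unit, with the carbonyl carbon C2 on C5 and the ring oxygen O8 on C3. The remaining bridge runs from a methylene group on C3 to a carbon on C5 that carries a methyl group and an amide nitrogen. That nitrogen bears a methyl group and an acetyl group. C3 and C5 each carry one hydrogen.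

Two molecules stand on the right. One is carbon dioxide, built from C2, O8 and the carbonyl oxygen of the lactone, and O8-C2 rises to a double bond. The other is a cyclohexadiene, a six-membered carbon ring that contains the methylene group and the carbon with the methyl group and the amide nitrogen. In this ring the four carbons C3, C4, C1 and C5 form an unbroken chain. C5-C1 and C4-C3 each rise to a double bond, and C1-C4 drops to a single bond.

The comparison is of electronic energies in the gas phase; by reaction energy is meant the difference between the separate, relaxed molecules of the two sides; one set of geometries, optimised at B3LYP-D3(BJ)/def2-SVP, serves both levels. The reaction energy of this step is -8.0 kcal/mol at B3LYP/def2-SVP, -1.2 kcal/mol at B3LYP-D3(BJ)/def2-SVP: a shift of +6.8 kcal/mol. For this class (384 counted steps), the median shift is +6.2 kcal/mol and eight of ten fall between +5.5 kcal/mol and +7.2 kcal/mol; this step is among those counted and lies inside that span. For a further step of this class, the estimate of the reaction energy at B3LYP-D3(BJ)/def2-SVP is the value at B3LYP/def2-SVP plus 6.2 kcal/mol, usually to within 1.0 kcal/mol (how far that span reaches from its median); what the margin covers is the shift's spread among the counted steps, not the error of either level. Worked on this step, -8.0 kcal/mol plus 6.2 kcal/mol makes -1.8 kcal/mol; the value computed at B3LYP-D3(BJ)/def2-SVP is -1.2 kcal/mol; the two values lie 0.6 kcal/mol apart, inside the margin.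

How often such an estimate holds was counted on some computed cases of the class; for further cases it may hold less often.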